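`Cc1nc2ccccc2n1Cc1ccc(S(=O)(=O)[N:6](C)[CH:3]2[CH2:4][CH2:1][CH2:5][CH2:2][CH2:7]2)cc1`

Start with the saturated ring at the end of the drawing, C3-C7-C2-C5-C1-C4, with C4 bonded back to C3 to complete the loop. The whole molecule looks like this: `Cc1nc2ccccc2n1Cc1ccc(S(=O)(=O)[N:6](C)[CH:3]2[CH2:4][CH2:1][CH2:5][CH2:2][CH2:7]2)cc1`. A neural network potential named OrbMol v2 supplied coordinates and energies. Now for what sits on the ring. C3 is the one ring carbon with a substituent, while C7, C2, C5, C1 and C4 are plain methylene carbons. The step is a cyclohexane ring passing out of its chair. C3 is bonded to N6, and N6 carries a methyl group and a sulfonyl group. The sulfur leads to a benzene ring, and the carbon opposite it on that ring holds a methylene linker. That linker ends on a nitrogen of a benzimidazole, which has a methyl group on the carbon between its nitrogens. All of this aromatic tail lies outside the moving atoms, but it hangs from the ring through N6, so I want to keep an eye on C3 during the motion.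

The drawing leaves a few things open. Which way does N6 point in the starting chair? What shape does the ring reach? What happens to the pucker along the way? How tall is the barrier, and how far above the first minimum does the second one lie?

The chair is the one in which N6 on C3 is equatorial. The ring begins as a chair and finishes as a twist-boat. The total pucker of the ring moves from 0.58 Å through 0.59 Å at the top of the barrier to 0.80 Å. The potential stands in for ωB97M-V/def2-TZVPD. Next, the energy ledger for these same points. Counting starts at the first minimum, with gas-phase electronic energy. Leaving the chair costs a 10.9 kcal/mol barrier. The path was traced from one starting conformer. The second minimum sits 5.4 kcal/mol above the first. The twist-boat needs 5.5 kcal/mol for the reverse step. One last note on where this path ends. The step stops short of the inverted chair, which was not computed.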